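One look at `O=[c:5]1[o:4][n:6][c:3]([CH:9]2CCC2)[o:2]1>>O=[C:5]=[O:4].C1C[CH:9]([N:6]=[C:3]=[O:2])C1` goes to the five-membered ring and its nitrogen-oxygen bond. The step drawn here, read from left to right, is a loss of carbon dioxide from a dioxazolone to an isocyanate (the Lossen type). The ring of the reactant runs from C3 through O2 to C5, on through O4 to N6, and back to C3. C5 is bonded to three oxygen atoms, one of them the exocyclic oxygen of a carbonyl group, and C3 carries the cyclobutyl ring through C9. No atom bears a formal charge on either side of the arrow. Four drawn bonds change. C9-N6 forms, while C9-C3, N6-O4 and C5-O2 break. C5 leaves with O4 and the exocyclic oxygen as carbon dioxide, `O=[C:5]=[O:4]`. C3 stays with O2 and N6, and C9 ends on N6 in the isocyanate `[O:2]=[C:3]=[N:6][CH:9]1CCC1`, which keeps the four-membered ring. In the drawing, O2 ends doubly bonded to C3 and O4 ends doubly bonded to C5.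

The forecaster judged C9 to be an ordinary secondary alkyl carbon with no special gift for migration. It reasoned that the shift of C9 from C3 to N6 would be the costly part of the step. It expected that shift to set the height of the barrier. The forecaster pictured the migrating group still sitting between its old and new partners at the transition state. It expected C9-N6 to be only partly formed for that reason. The forecaster expected C5-O2 to be stretched beyond a normal single bond and not yet gone. It reasoned that bond breaking would be well along while the new carbon-nitrogen bond would still be long. From this it concluded that the transition state would sit midway between reactant and product.

The calculation takes these questions in turn, starting with the energies. Barriers are counted from the minimum at the reactant end of the path; unless something else is named they are given in electronic energy, in the gas phase, at ωB97M-V/def2-TZVP//B3LYP-D3(BJ)/def2-SVP. For the step as a whole it gives a reaction energy of -40.5 kcal/mol in electronic energy between the minima at the two ends of the path at ωB97M-V/def2-TZVP//B3LYP-D3(BJ)/def2-SVP in the gas phase. The climb to the saddle point comes next. On the geometries optimised at B3LYP-D3(BJ)/def2-SVP, the saddle point's and those of the minima on both sides, the barrier in electronic energy above the minimum at the reactant end of the path in the gas phase comes to 37.2 kcal/mol at B3LYP-D3(BJ)/def2-SVP, 42.6 kcal/mol at M06-2X/6-311+G(d,p), 44.8 kcal/mol at PBE0-D3(BJ)/def2-SVP, 42.2 kcal/mol at ωB97X-D/def2-TZVP and 41.4 kcal/mol at ωB97M-V/def2-TZVP. The blind forecast of 36.0 kcal/mol for the barrier in electronic energy above the minimum at the reactant end of the path at ωB97M-V/def2-TZVP//B3LYP-D3(BJ)/def2-SVP in the gas phase lies 5.4 kcal/mol under the calculated value.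

The geometry of the saddle point can be read bond by bond, beginning at the ring bond to the carbonyl carbon. The reactant has C5-O2 measuring 1.38 Å at the reactant end of the path, and the optimised saddle point has C5-O2 measuring 2.15 Å at the transition state. The forecast of 1.85 Å for C5-O2 is 0.30 Å shorter than the calculated value. The new bond is next. The isocyanate has C9-N6 measuring 1.43 Å at the product end of the path, and the saddle point has C9-N6 measuring 2.21 Å at the transition state. The forecast of 2.05 Å for C9-N6 is 0.16 Å shorter than the calculated value. The other two breaking bonds start from N6-O4 measuring 1.41 Å at the reactant end of the path and C9-C3 measuring 1.48 Å. At the saddle point they stand at N6-O4 measuring 1.94 Å at the transition state and C9-C3 measuring 1.56 Å.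

What remains is the look of the transition state. Charges are IAO charges and bond orders are Wiberg bond orders in the IAO basis, at B3LYP-D3(BJ)/def2-SVP. The bond order of N6-O4 at the transition state, 0.35, is larger than that of C5-O2, 0.19, and the bond order of N6-O4 at the transition state, 0.35, is smaller than that of C9-C3, 0.82. The new bond shows a bond order of 0.13 for C9-N6 at the transition state. Next come a bond order of 1.49 for C3-O2 and a bond order of 1.68 for O4-C5. For the oxygen atom bound for the isocyanate, the reactant has O2 with a charge of -0.31 e at the reactant end of the path, and the saddle point has O2 with a charge of -0.49 e at the transition state. For the oxygen atom bound for carbon dioxide, the reactant has O4 with a charge of -0.22 e at the reactant end of the path, and the saddle point has O4 with a charge of -0.30 e at the transition state. How far has each bond come on its way? C9-N6 has covered 12% of the way to its product bond order, and C9-C3 has covered 20% of the way to its product bond order. N6-O4 has covered 65% of the way to its product bond order, and C5-O2 has covered 81% of the way to its product bond order. The four forming and breaking bonds have made 44% of their change in bond order on average. The blind forecast that the transition state would be central holds: the transition state is central.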